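Let us put the step on the board: `C[C@@]12CCC(=O)C=C1CCC[C@H]2[C@H](c1cccc(CO)c1)[OH:5].CN(C)c1cc[n+:6]([C:4](C)=O)cc1.C[C:2](=O)[O-:8]>>C[C@@]12CCC(=O)C=C1CCC[C@H]2[C@H](c1cccc(CO)c1)[O:5][C:4](C)=O.C[C:2](=O)[OH:8].CN(C)c1cc[n:6]cc1`. We begin with the neighbours of the reacting atoms. O5 is a hydroxyl oxygen carrying H5, and the carbon that holds O5 also bears a benzene ring and a ring carbon of the fused ring system. That ring carbon stands next to the quaternary carbon with the methyl group. The benzene ring carries a hydroxymethyl group, meta to its point of attachment, so the substrate holds a second hydroxyl group as well. C4 is the carbonyl carbon of the acetyl group: it has a methyl group, a carbonyl oxygen and N6 as its neighbours. N6 is the positively charged ring nitrogen, and the dimethylamino group stands para to it. In the acetate, C2 carries two oxygens, and O8 is drawn with the negative charge.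

Now we compare the two sides of the arrow. O5-C4 forms and H5-O8 forms, while C4-N6 breaks and O5-H5 breaks. In kind, the step is an acyl transfer from an acyl pyridinium ion to an alcohol, with a carboxylate taking the proton.

So what do we ask of the saddle point? How close does O5 stand to C4, and how close is C4 to N6? Where does H5 sit between O5 and O8? The transition state has O5-C4 measuring 1.93 Å and H5-O8 at 1.21 Å and C4-N6 at 1.52 Å and O5-H5 at 1.21 Å. For the bonds that break, the reactant gives us a yardstick, with a C4-N6 distance of 1.47 Å at the reactant end and O5-H5 measuring 0.99 Å at the path's reactant end. For the bonds that form, the product gives us one, with O5-C4 of length 1.37 Å in the path's last minimum and H5-O8 measuring 0.98 Å at the product end.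

Let us attach a second measure to each bond at the transition state: Wiberg bond orders stem from GFN2-xTB. For the bonds that form, we have an O5-C4 bond order of 0.33 at the saddle point and an H5-O8 bond order of 0.43. For the bonds that break, we have a C4-N6 bond order of 0.83 and an O5-H5 bond order of 0.39. And what of the acetate, whose O8 takes up H5? Its carbon-oxygen bond shows a C2-O8 bond order of 1.33.

Now we turn to the energies: the scale is gas-phase electronic energy, from the reactant-side minimum; in that minimum the molecules form a single complex. Both energies and geometries were produced by OrbMol v2, a neural network potential. The potential approximates ωB97M-V/def2-TZVPD. The electronic energies were corrected by a small network trained on similar steps at the potential's target DFT level. How high is this step? The calculation gives it an activation barrier of 9.4 kcal/mol. And where do the products lie? We find a reaction energy that comes to -8.4 kcal/mol from start to end of the path, with the products together as one complex. Just one starting arrangement and conformer of the partners was followed. Zero-point energy is left out of the electronic energies, and a hydrogen moves in this step. Not drawn is a hydrogen bond at all three points, from a hydroxyl hydrogen that stays on its atom to an oxygen (one bond from C2). The path ends with the pyridine off the carbon, and a shallow adduct in between cannot be ruled out at the reference level.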